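`C/[C:2](N)=[C:9](\C)C[C:5](=O)[OH:7]`

A: Four atoms make up the ring of reacting atoms at the saddle point: C2, C9, C5 and O7. The starting acid is `C/C(N)=C(\C)CC(=O)O`, and with labels it reads `C/[C:2](N)=[C:9](\C)C[C:5](=O)[OH:7]`.

B: Take me round that ring, one bond at a time.

A: C2 and C9 are the two alkene carbons. C2 carries the amino group and a methyl group. C9 carries a methyl group and the methylene that leads on to the carboxyl carbon C5. O7 is the hydroxyl oxygen on C5.

B: And what changes?

A: C5-C9 forms. C9, the methylene and C5 are then joined in a chain whose ends are bonded, so a three-membered ring with a ketone closes. C5-O7 breaks. C2-O7 forms, which puts the hydroxyl group on the carbon that already bears the amine. C2-C9 drops to a single bond. The product is `CC(N)(O)C1(C)CC1=O`.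

B: So the hydroxyl group moves from the carboxyl carbon to C2 in the same step. How high is the climb, and from where do you count it?

A: The convention comes ahead of any energy: barriers are counted from the minimum at the reactant end of the path; unless something else is named they are given in electronic energy, in the gas phase, at B3LYP-D3(BJ)/def2-SVP.

B: The saddle point and the minima on both sides were optimised once, then. What do the other levels give on those geometries?

A: For the barriers, on the geometries optimised at B3LYP-D3(BJ)/def2-SVP, the saddle point's and those of the minima on both sides, the barrier in electronic energy above the minimum at the reactant end of the path in the gas phase comes to 75.5 kcal/mol at B3LYP-D3(BJ)/def2-SVP, 77.5 kcal/mol at M06-2X/def2-TZVP and 75.0 kcal/mol at ωB97M-V/def2-TZVP.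

B: And what separates the two ends of the path?

A: The geometry's own level gives a reaction energy in electronic energy between the minima at the two ends of the path at B3LYP-D3(BJ)/def2-SVP in the gas phase that comes to 43.3 kcal/mol. Next, the calculation gives a reaction energy in electronic energy between the minima at the two ends of the path at M06-2X/def2-TZVP//B3LYP-D3(BJ)/def2-SVP in the gas phase that comes to 39.8 kcal/mol. The third calculation gives a reaction energy in electronic energy between the minima at the two ends of the path at ωB97M-V/def2-TZVP//B3LYP-D3(BJ)/def2-SVP in the gas phase that comes to 39.9 kcal/mol.

B: Now the barrier shifts against the geometry's own level, in the same order of levels.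

A: In electronic energy in the gas phase, the change from B3LYP-D3(BJ)/def2-SVP to M06-2X/def2-TZVP//B3LYP-D3(BJ)/def2-SVP raises the barrier, counted from the minimum at the reactant end of the path, by 2.0 kcal/mol.

B: And the remaining level?

A: In electronic energy in the gas phase, the change from B3LYP-D3(BJ)/def2-SVP to ωB97M-V/def2-TZVP//B3LYP-D3(BJ)/def2-SVP moves the barrier, counted from the minimum at the reactant end of the path, by 0.6 kcal/mol, which counts as about the same.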